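The reactant end of the path holds two separate molecules, and the step is written with their labels as `C[N-:9][N+:6]#[C:4]C(F)(F)F.CCO[C:1](C)=[CH2:8]>>CCO[C@@:1]1(C)[N:9](C)[N:6]=[C:4](C(F)(F)F)[CH2:8]1`. In the left-hand molecule a methyl group stands on N9, which carries the formal negative charge. N9 is bonded to N6, which carries the formal positive charge, and N6 is joined by a triple bond to C4, the carbon that bears the trifluoromethyl group. In the right-hand molecule C1 carries an ethoxy group and a methyl group, and a double bond joins it to the methylene end, C8. Two bonds form, C4-C8 and N9-C1, and they close a ring of five atoms: C1, N9, N6, C4 and C8. C8-C1 drops to a single bond, and C4-N6 is drawn triple on the left and double on the right.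

As drawn, from left to right, this step is a 1,3-dipolar cycloaddition of a nitrile imine to an alkene.

Here the level is B3LYP-D3(BJ)/def2-SVP in the gas phase, energies are told in electronic energy and a barrier is measured from the complex of the two partners, save where something else is named. The bond orders are of Wiberg's kind, in the IAO basis. With two bonds to make, one between carbons and one between nitrogen and carbon, where on the path does the transition state lie? The transition state lies at 15% of the stretch of the path in which the bonds change.

How high does that transition state stand? The calculation gives a barrier that comes to 7.2 kcal/mol above the complex of the two partners, in electronic energy at B3LYP-D3(BJ)/def2-SVP in the gas phase. Beside it stands a barrier that comes to 10.0 kcal/mol above the complex of the two partners, in electronic energy at ωB97M-V/def2-TZVP//B3LYP-D3(BJ)/def2-SVP in the gas phase.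

Which of the two new bonds is further along at the transition state? C4-C8 is further along than N9-C1 at the transition state.

And what kind of transition state is this, judged by the bond changes? Judged by how far the bond changes have come at the transition state, 17% on average (under 40% early, over 60% late), the transition state is early; the per cent of the stretch says where it lies on the way, which is another measure.

Do C4-C8 and N9-C1 change together, or one after the other? Along the path C4-C8 changes before N9-C1. The path has a single stage.

Beyond the transition state, the atoms to watch are C4 and C8, and beside them N9 and C1. Once 25% of the stretch of the path in which the bonds change lies behind, the electronic energy at B3LYP-D3(BJ)/def2-SVP in the gas phase has come to 5.1 kcal/mol above the complex of the two partners; C4-C8 measures 2.00 Å (bond order 0.50), N9-C1 measures 2.84 Å (0.13).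

The pair to watch now is N9 and C1, the nitrogen with its methyl group and the carbon with its ethoxy group. Once 74% of that stretch lies behind, the energy has come to -25.9 kcal/mol; C4-C8 measures 1.52 Å (bond order 0.97), N9-C1 measures 2.08 Å (0.52).

The path goes on beyond the point at 74% of that stretch: the energy there is still 38.9 kcal/mol above the minimum at the product end of the path. The calculation arrives at a -64.8 kcal/mol reaction energy between the minima at the two ends of the path, in electronic energy at B3LYP-D3(BJ)/def2-SVP in the gas phase.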